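`CC(C)/[CH:3]=[S+:9]/[O-:2].c1coc([C:8]#[CH:4])n1>>CC(C)[C@@H:3]1[S:9][O:2][CH:4]=[C:8]1c1ncco1`

`CC(C)/[CH:3]=[S+:9]/[O-:2].C[C:8]#[CH:4]>>CC(C)[C@@H:3]1[S:9][O:2][CH:4]=[C:8]1C`

The pair shown is made of two reactions of a single class: from left to right as drawn, a 1,3-dipolar cycloaddition of a sulfine (a thiocarbonyl oxide) to an alkyne each time.

The oxazol-2-yl member and the methyl member start from one and the same sulfine: C3 carries an isopropyl group and a hydrogen and is double-bonded to S9, and S9 carries O2, with a formal positive charge on S9 and a formal negative charge on O2. The partner on each left-hand side is a terminal alkyne with the triple bond C8-C4, and C4 bears a hydrogen. Each right-hand side is a single molecule, a ring of five atoms that runs from C3 through S9, O2, C4 and C8 back to C3. Two bonds stand there that the left-hand side does not have: C3-C8 and O2-C4. C3-S9 drops to a single bond, and C8-C4 is a double bond on the right-hand side. The formal charges on S9 and O2 are gone. The one group changed from member to member stands on C8, an atom whose bonds change: an oxazol-2-yl ring in the oxazol-2-yl member, a methyl group in the methyl member. On the left-hand side it sits on an alkyne carbon; on the right-hand side it sits on a ring carbon, bonded to C3 and double-bonded to C4.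

A difference of 1.0 kcal/mol or less is too close to call; above that, the lower reaction energy is the more negative or less positive one; right-hand side less left-hand side, taken between the separate, relaxed molecules of the two sides: that is either member's reaction energy; at neither level is a structure relaxed again: reactants and products stand as optimised at B3LYP-D3(BJ)/def2-SVP; what is compared throughout is the electronic reaction energy in the gas phase. For the reaction energy at B3LYP-D3(BJ)/def2-SVP the calculation returns -73.6 kcal/mol for the oxazol-2-yl member and -64.0 kcal/mol for the methyl member: the oxazol-2-yl member is lower in reaction energy by 9.6 kcal/mol. At B3LYP-D3(BJ)/def2-TZVP, -53.4 kcal/mol is computed as the reaction energy of the oxazol-2-yl member, -44.7 kcal/mol as that of the methyl member: a difference of 8.7 kcal/mol, and the oxazol-2-yl member lies lower. Run the methyl member's reaction forwards and the oxazol-2-yl member's backwards, on paper: the energy of that exchange is the methyl member's reaction energy less the oxazol-2-yl member's. The oxazol-2-yl member's reaction energy shifts by +20.2 kcal/mol between B3LYP-D3(BJ)/def2-SVP and B3LYP-D3(BJ)/def2-TZVP; the methyl member's shifts by +19.3 kcal/mol; the difference between the two changes by 0.9 kcal/mol, from +9.6 kcal/mol to +8.7 kcal/mol. Within the class (566 counted pairs from 461 reactions), this change of level shifts a reaction energy by 18.9 kcal/mol and the difference within a pair by 0.6 kcal/mol, median sizes; in eight pairs out of ten the difference changes by at most 1.3 kcal/mol; a lower member is named at B3LYP-D3(BJ)/def2-SVP in 435 pairs; at B3LYP-D3(BJ)/def2-TZVP that member stays lower in 389, gives way in none, and the call is too close in 46; that count includes this pair. Given a further pair from this class, no correction is applied: the difference at B3LYP-D3(BJ)/def2-SVP is taken over at B3LYP-D3(BJ)/def2-TZVP, and eight times out of ten that misses by 1.3 kcal/mol or less; in 389 of the 435 ranked pairs the lower member stays the same; for a single reaction energy the median shift is 18.9 kcal/mol, two times the difference's 0.6 kcal/mol or more; whether either level is right in itself, these counts do not say. For this pair the rule is off by 0.9 kcal/mol, a miss within the 1.3 kcal/mol that covers eight pairs in ten; and the oxazol-2-yl member keeps the lower reaction energy from B3LYP-D3(BJ)/def2-SVP to B3LYP-D3(BJ)/def2-TZVP.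

How often such an estimate holds was counted on some computed cases of the class; for further cases it may hold less often.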